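`[CH:3]#[N+:4][O-:6].CCO[C:7]1=[CH:2]C(=O)CCC1`

Notes to self on a nitrile oxide pair. Both reactions use the same partner, `CCO[C:7]1=[CH:2]C(=O)CCC1`: a cyclic ketone with a double bond between C7 and C2. C7 carries the ethoxy group and a ring methylene, while C2 carries one hydrogen and sits next to the ketone carbon. The other partner is a nitrile oxide, with C3 bonded to N4 and N4 bonded to O6. In `[CH:3]#[N+:4][O-:6]` C3 carries hydrogen, and in `[O-:6][N+:4]#[C:3]Cl` it carries chlorine. That is the one change, and it sits directly on a reacting atom. C3-C7 is a new bond, O6-C2 is the other, and the reacting atoms C3, N4, O6, C2 and C7 form a ring of five atoms at the transition state. C7-C2 drops to a single bond in the product, and C3-N4 drops from a triple to a double bond.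

The forecaster pictured the parent nitrile oxide as linear and easy to bend. It expected the hydrogen on C3 to offer essentially no resistance as C3 approaches C7. A chlorine on C3 would have to be brought next to the ethoxy group and the ring methylene on C7, and that would raise the barrier. The forecaster thought the chlorine-bearing dipole would also cost more to bend. The forecaster expected the hydrogen member to have the lower barrier, and it expected the gap to be held down because chlorine would be small and its electronic effects would partly cancel.

Unless something else is named, an energy here is an electronic energy at ωB97M-V/def2-TZVP on geometries from B3LYP-D3(BJ)/def2-SVP in the gas phase, and a barrier is counted from the complex of the two partners. The blind forecast that the hydrogen member would have the lower barrier does not hold: the barrier in electronic energy above the complex of the two partners at ωB97M-V/def2-TZVP//B3LYP-D3(BJ)/def2-SVP in the gas phase for the chloro member, 20.0 kcal/mol, is lower than that for the hydrogen member, 33.6 kcal/mol. On the size of the difference, the blind forecast of 2.5 kcal/mol for the gap by which the hydrogen member would lie below the other, both barriers taken in electronic energy above the complex of the two partners at ωB97M-V/def2-TZVP//B3LYP-D3(BJ)/def2-SVP in the gas phase, came out 16.1 kcal/mol too large. With chlorine in place of hydrogen on C3, the barrier in electronic energy above the complex of the two partners at ωB97M-V/def2-TZVP//B3LYP-D3(BJ)/def2-SVP in the gas phase of the chloro member lies 13.6 kcal/mol below that of the hydrogen member.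

Now the two transition states. Take C3-C7 to begin with, the new bond on the atom that carries the change. In the optimised structures, C3-C7 at the transition state of the hydrogen member, 2.04 Å, is shorter than that bond at the transition state of the chloro member, 2.16 Å. By bond order is meant the Wiberg bond order in the IAO basis, at B3LYP-D3(BJ)/def2-SVP. On that measure, the share of its change in bond order that C3-C7 has made at the transition state of the hydrogen member, 42%, is larger than that at the transition state of the chloro member, 34%. Next comes O6-C2, the other new bond, and the two members are about the same in the O6-C2 distance and the share of its change in bond order that O6-C2 has made, all at the transition state. Setting the two new bonds against each other, at the transition state of the hydrogen member, O6-C2 is less advanced than C3-C7. For the position along the path, the transition state is early in both members.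

One more pair of barriers belongs in these notes. The hydrogen member shows a 32.1 kcal/mol barrier in electronic energy above the complex of the two partners at B3LYP-D3(BJ)/def2-SVP in the gas phase for the hydrogen member. The chloro member shows a 16.0 kcal/mol barrier in electronic energy above the complex of the two partners at B3LYP-D3(BJ)/def2-SVP in the gas phase for the chloro member. Then the product end of the step: the reaction energy in electronic energy between the minima at the two ends of the path at ωB97M-V/def2-TZVP//B3LYP-D3(BJ)/def2-SVP in the gas phase for the chloro member, -39.8 kcal/mol, is lower than that for the hydrogen member, -24.8 kcal/mol.

Does the C3-C7 distance at the transition state go along with the barrier in this pair?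

In this pair the lower barrier in electronic energy above the complex of the two partners at ωB97M-V/def2-TZVP//B3LYP-D3(BJ)/def2-SVP in the gas phase goes with the longer C3-C7 distance at the transition state.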